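`c1cc[c:6]([O:7]/[CH:3]=[N:2]/c2ccoc2)cc1`

C6-N2 forms and C6-O7 breaks in the step `c1cc[c:6]([O:7]/[CH:3]=[N:2]/c2ccoc2)cc1>>c1cc[c:6]([N:2](c2ccoc2)[CH:3]=[O:7])cc1`.

The step drawn here, read from left to right, is a Chapman rearrangement.

What is the molecule on the left? It is a phenyl formimidate. C3 carries one hydrogen, a single bond to O7 and a double bond to N2. O7 links C3 to C6, a carbon of the six-membered phenyl ring. N2 has two partners, C3 and a carbon of a furan ring, the five-membered ring of four carbons and one oxygen. That furan carbon stands one atom away from the ring oxygen.

What is the molecule on the right? It is a formamide with two rings on its nitrogen. N2 has three partners, all carbons: C3, C6 and the furan carbon. O7 is bonded to C3 alone, as a carbonyl oxygen.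

Which other bonds differ between the two sides? C6 passes from O7 to N2. O7-C3 rises to a double bond and C3-N2 drops to a single bond.

What sits at C6? Two ring carbons of the phenyl group flank it, and it bears no hydrogen. Neither side carries a formal charge on any atom.

Reaction energies are differences between the reactant and the product, each at its lowest located minimum; the geometries come from B3LYP-D3(BJ)/def2-SVP and stay the same at both levels; all energies are electronic energies in the gas phase.

For this step the calculation gives a reaction energy of -19.3 kcal/mol at B3LYP-D3(BJ)/def2-SVP and of -19.2 kcal/mol at B3LYP-D3(BJ)/def2-TZVP: a shift of +0.1 kcal/mol.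

For this class (151 counted steps), shifts run from +0.2 kcal/mol to +1.6 kcal/mol in eight cases of ten, with a median of +1.0 kcal/mol; this step, one of those counted, lies under that span.

With a further step of this class in hand, the reaction energy at B3LYP-D3(BJ)/def2-TZVP is estimated as the one at B3LYP-D3(BJ)/def2-SVP plus 1.0 kcal/mol; 0.8 kcal/mol is the margin, that span's farthest reach from its median; that margin is on the change of level alone.

For this step the rule yields -19.3 kcal/mol plus 1.0 kcal/mol, that is -18.3 kcal/mol, where B3LYP-D3(BJ)/def2-TZVP gives -19.2 kcal/mol; the two values lie 0.9 kcal/mol apart, outside the margin.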